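`O=CC/[C:3]([CH2:6]C=O)=[O+:7]/[O-:2]>>O=CC/[C:3](=[CH:6]/C=O)[O:7][OH:2]`

`CC/[C:3]([CH2:6]C)=[O+:7]/[O-:2]>>CC/[C:3](=[CH:6]/C)[O:7][OH:2]`

Each of the two reactions drawn here, read from left to right, is a 1,4-shift of a hydrogen from the syn alkyl group of a carbonyl oxide to its end oxygen.

The change sits on C6: the formyl member carries a formyl group there, the methyl member a methyl group. Each molecule has two identical chains on C3, so the same group also stands on the matching carbon of the second chain, which stays out of the bond changes as drawn. Otherwise the two reactants are built alike. C3 is double-bonded to O7, O7 bears the plus charge, and O2, at the end of the chain, bears the minus charge. C6 is a methylene carbon joined to C3, and H6 is one of its hydrogens. In both reactions H6-O2 forms and H6-C6 breaks. C6-C3 rises to a double bond and C3-O7 drops to a single bond. The changed group therefore stands directly on a reacting atom. Both products are neutral alkenes with a hydroperoxide group on C3, and C6 keeps its formyl or methyl group.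

Electronic energy and the gas phase hold for every barrier here; both levels are asked on one set of geometries, optimised at B3LYP-D3(BJ)/def2-SVP; no lower barrier is named where the two lie within 1.0 kcal/mol; the two barriers have one kind of zero: the reactant at its lowest located minimum.

For the formyl member the barrier at B3LYP-D3(BJ)/def2-SVP is 14.6 kcal/mol, for the methyl member it is 18.8 kcal/mol: the formyl member has the lower one, by 4.2 kcal/mol.

The formyl member's barrier stands at 16.1 kcal/mol and the methyl member's at 19.2 kcal/mol at ωB97M-V/def2-TZVP: the formyl member has the lower one, by 3.1 kcal/mol.

The formyl member's barrier moves by +1.5 kcal/mol from B3LYP-D3(BJ)/def2-SVP to ωB97M-V/def2-TZVP, the methyl member's by +0.4 kcal/mol; the gap, the methyl member's barrier less the formyl member's, goes from +4.2 kcal/mol to +3.1 kcal/mol: a move of 1.1 kcal/mol.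

For the 82 pairs counted in this class, which 38 reactions make up, the same change of level moves a barrier by 0.4 kcal/mol in the median and a pair's gap by 0.7 kcal/mol, sizes without sign; eight of ten gaps move by 1.2 kcal/mol or less; 54 of the pairs have a gap that is called at B3LYP-D3(BJ)/def2-SVP: at ωB97M-V/def2-TZVP the order is kept in 50 of these, turned round in none and too close to call in 4; the count holds this pair too.

If a further pair of this class is in question, the estimate of the gap at ωB97M-V/def2-TZVP is the gap at B3LYP-D3(BJ)/def2-SVP, to within 1.2 kcal/mol in eight cases of ten; a single barrier moves no further here than a gap: 0.4 kcal/mol in the median against 0.7 kcal/mol; how true either level is lies outside these numbers.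

The gap of this pair moves by 1.1 kcal/mol, which lies within the 1.2 kcal/mol of eight in ten; and the order stands: the lower barrier is the formyl member's at B3LYP-D3(BJ)/def2-SVP and at ωB97M-V/def2-TZVP.

How often such an estimate holds was counted on some computed cases of the class; for further cases it may hold less often.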